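`CCOC(=O)[C:8]1=[CH:7][CH2:6][S:4][CH:2]=[CH:3]1`

Start with the drawing: the ester group sits on C8, a ring carbon bonded to C7 and C3, and nothing but hydrogen sits on the other four ring carbons. S4 has C2 on one side and C6 on the other, and C6 is the methylene carbon of the ring, next to C7. The step as drawn: `CCOC(=O)[C:8]1=[CH:7][CH2:6][S:4][CH:2]=[CH:3]1>>CCOC(=O)/[C:8]([CH:7]=[CH2:6])=[CH:3]/[CH:2]=[S:4]`. There are six ring atoms on the left, one sulfur and five carbons, and an open chain on the right. That chain ends in a carbon-sulfur double bond at one end and a methylene group at the other, and the ester group still sits on C8.

The step drawn here, read from left to right, is a six-electron ring opening of a 2H-thiopyran, in which the bond from sulfur to the saturated ring carbon breaks, to an open-chain thiocarbonyl compound with a cis middle double bond.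

Reading the two sides against each other, S4-C6 breaks. S4-C2 rises to a double bond, C6-C7 rises to a double bond and C8-C3 rises to a double bond. C7-C8 drops to a single bond and C3-C2 drops to a single bond.

The drawing carries no energies, and three questions stay open. How high is the saddle point above the ring? How far apart do the two ends of the step lie? How far apart are the values from one level to the next?

The saddle point and the minima on both sides were optimised at B3LYP-D3(BJ)/def2-SVP, and every other level here is a single point on those geometries. What follows is electronic energy at B3LYP-D3(BJ)/def2-SVP in the gas phase, with each barrier counted from the reactant at its lowest located minimum, wherever nothing else is named. For the saddle point itself, the calculation gives a barrier of 25.3 kcal/mol in electronic energy above the reactant at its lowest located minimum at B3LYP-D3(BJ)/def2-SVP in the gas phase. Between the two ends of the step there is a reaction energy that comes to 17.8 kcal/mol in electronic energy between the reactant and the product, each at its lowest located minimum at B3LYP-D3(BJ)/def2-SVP in the gas phase.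

Now the basis set alone is swapped. The saddle point now stands at a barrier of 25.9 kcal/mol in electronic energy above the reactant at its lowest located minimum at B3LYP-D3(BJ)/def2-TZVP//B3LYP-D3(BJ)/def2-SVP in the gas phase. The two minima come with a reaction energy that comes to 18.2 kcal/mol in electronic energy between the reactant and the product, each at its lowest located minimum at B3LYP-D3(BJ)/def2-TZVP//B3LYP-D3(BJ)/def2-SVP in the gas phase. With B3LYP-D3(BJ)/def2-SVP as the reference, B3LYP-D3(BJ)/def2-TZVP//B3LYP-D3(BJ)/def2-SVP moves the barrier, counted from the reactant at its lowest located minimum, by no more than 0.6 kcal/mol, in electronic energy in the gas phase: the two values count as about the same.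

Two other functionals come next, on that same basis set. The first of them has a barrier of 32.2 kcal/mol in electronic energy above the reactant at its lowest located minimum at M06-2X/def2-TZVP//B3LYP-D3(BJ)/def2-SVP in the gas phase. For the two minima it has a reaction energy that comes to 22.7 kcal/mol in electronic energy between the reactant and the product, each at its lowest located minimum at M06-2X/def2-TZVP//B3LYP-D3(BJ)/def2-SVP in the gas phase. With B3LYP-D3(BJ)/def2-SVP as the reference, M06-2X/def2-TZVP//B3LYP-D3(BJ)/def2-SVP gives a barrier, counted from the reactant at its lowest located minimum, that is 6.9 kcal/mol higher, in electronic energy in the gas phase.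

And the second one? Its saddle point comes out with a barrier of 33.3 kcal/mol in electronic energy above the reactant at its lowest located minimum at ωB97M-V/def2-TZVP//B3LYP-D3(BJ)/def2-SVP in the gas phase. Its two minima come with a reaction energy that comes to 24.0 kcal/mol in electronic energy between the reactant and the product, each at its lowest located minimum at ωB97M-V/def2-TZVP//B3LYP-D3(BJ)/def2-SVP in the gas phase. With B3LYP-D3(BJ)/def2-SVP as the reference, ωB97M-V/def2-TZVP//B3LYP-D3(BJ)/def2-SVP gives a barrier, counted from the reactant at its lowest located minimum, that is 8.0 kcal/mol higher, in electronic energy in the gas phase.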